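Your task today opens with the groups on the reacting atoms, and you can read them off this drawing: `N#CC[C:6](CC#N)=[S+:2][O-:1].c1coc(C[C:9]#[CH:3])n1>>N#CC[C:6]1(CC#N)[S:2][O:1][C:9](Cc2ncco2)=[CH:3]1`. The step drawn here, read from left to right, is a 1,3-dipolar cycloaddition of a sulfine (a thiocarbonyl oxide) to an alkyne. What sits on C6? Two cyanomethyl groups, each a methylene carrying a cyano group, and a double bond to S2. S2 bears a formal plus charge and holds O1, which bears a formal minus charge, and the molecule is neutral overall. And the partner? It is a terminal alkyne: C3 carries a hydrogen and a triple bond to C9, and C9 carries a methylene that links it to an oxazole ring, at the ring carbon between the oxygen and the nitrogen.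

What stands on the right? You see one molecule, a neutral five-membered ring with its atoms in the order C6, S2, O1, C9, C3. Which bonds are new? There are two: C6-C3 forms, joining the sulfine carbon to the hydrogen-bearing end of the alkyne, and O1-C9 forms, joining the oxygen to the alkyne carbon with the methylene. Which bonds are gone? No atom leaves its partner; what is lost is multiple-bond character. C6-S2 drops to a single bond, and C3-C9, triple on the left, is drawn double on the right. The formal charges on S2 and O1 are gone as well. C6 now carries four single bonds.

The geometries come from B3LYP-D3(BJ)/def2-SVP and stay the same at both levels; the energies are electronic, in the gas phase; each reaction energy is taken between the separate, relaxed molecules of the two sides. From B3LYP-D3(BJ)/def2-SVP to ωB97M-V/def2-TZVP this step's reaction energy goes from -68.4 kcal/mol to -57.5 kcal/mol; the shift is +10.9 kcal/mol. Within the class, over 679 counted steps, the median shift is +11.6 kcal/mol, with eight of ten between +9.0 kcal/mol and +13.7 kcal/mol; among those counted, this step lies inside that span. As to a further step of the class, the reaction energy at ωB97M-V/def2-TZVP is estimated as the one at B3LYP-D3(BJ)/def2-SVP plus 11.6 kcal/mol, usually to within 2.6 kcal/mol, that span's farthest reach from its median; such a margin covers the move from one level to the other and says nothing of the error left at the second. This step by the rule: -68.4 kcal/mol plus 11.6 kcal/mol comes to -56.8 kcal/mol; the calculation at ωB97M-V/def2-TZVP has -57.5 kcal/mol; the two values lie 0.7 kcal/mol apart, inside the margin.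

How often such an estimate holds was counted on some computed cases of the class; for further cases it may hold less often.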